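`O=[C:5]([N:9]=[N+:3]=[N-:4])[CH2:2]Oc1ccccc1>>[N:4]#[N:3].O=[C:5]=[N:9][CH2:2]Oc1ccccc1`

`CC(=O)OC[CH2:2][C:5](=O)[N:9]=[N+:3]=[N-:4]>>CC(=O)OC[CH2:2][N:9]=[C:5]=O.[N:3]#[N:4]`

Taken from left to right as drawn, each of the two reactions is a Curtius rearrangement.

Common to the phenoxy member and the acetoxymethyl member is the reacting core. The left-hand side of each holds one molecule, an acyl azide: the carbonyl carbon C5 is bonded to the methylene carbon C2 and to N9, and N9 carries the nitrogen chain of N3 and N4. The right-hand side of each holds two separate molecules: dinitrogen, made up of N3 and N4, and an isocyanate, in which N9 stands between C2 and C5.

The right-hand side has one bond that the left-hand side lacks, C2-N9. Two bonds are gone, C2-C5 and N9-N3. C5-N9 rises to a double bond, and N3-N4 rises to a triple bond.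

The one group that is changed is the substituent on C2. In the phenoxy member it is the phenoxy group, attached through its oxygen atom, with the benzene ring beyond that oxygen. In the acetoxymethyl member it is the acetoxymethyl group, attached through its methylene carbon, with the ester oxygen and the acetyl unit beyond that carbon. On both sides of each reaction the group stands directly on C2, an atom whose bonds change. On the left-hand side C2 joins the group to C5, and on the right-hand side C2 joins it to N9.

Reaction energies are ranked with their signs, the more negative being the lower, and not ranked at 1.0 kcal/mol or less apart; one definition serves both members: right-hand side less left-hand side, taken between the separate, relaxed molecules of the two sides; the same structures, those optimised in the gas phase, are used in both media; the level B3LYP-D3(BJ)/def2-SVP and electronic energy are common to the four reaction energies.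

The reaction energies in the gas phase are -47.9 kcal/mol (the phenoxy member) and -44.5 kcal/mol (the acetoxymethyl member): the phenoxy member is lower in reaction energy by 3.4 kcal/mol.

Taken in a conductor-like polarizable continuum model of acetonitrile, the reaction energy is -46.4 kcal/mol in the phenoxy member's case and -43.9 kcal/mol in the acetoxymethyl member's, so that the phenoxy member lies 2.5 kcal/mol lower.

The difference, the acetoxymethyl member's reaction energy less the phenoxy member's, is itself a reaction energy: that of a formal exchange, the acetoxymethyl member's reaction run forwards and the phenoxy member's run backwards.

The phenoxy member's reaction energy shifts by +1.5 kcal/mol between the gas phase and the conductor-like model of acetonitrile; the acetoxymethyl member's shifts by +0.6 kcal/mol; the difference was +3.4 kcal/mol and becomes +2.5 kcal/mol: a change of 0.9 kcal/mol.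

In this class, where 297 pairs of 203 reactions are counted, by size, reaction energies shift by 0.6 kcal/mol in the median and differences change by 0.4 kcal/mol; eight in ten differences change by no more than 0.9 kcal/mol; a lower member is named in the gas phase in 148 pairs; in the conductor-like model of acetonitrile that member stays lower in 124, gives way in none, and the call is too close in 24; this pair was itself counted for the class.

If a further pair from the class is to be judged, the difference in the conductor-like model of acetonitrile can be put equal to the one in the gas phase, a rule that is off by 0.9 kcal/mol or less eight times out of ten; in 124 of the 148 ranked pairs the lower member stays the same; single reaction energies are shifted more, but less than twice as much: 0.6 kcal/mol against 0.4 kcal/mol in the median; the accuracy of the continuum model is not what these counts test.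

This pair's own difference changes by 0.9 kcal/mol between the two settings, within the rule's 0.9 kcal/mol; the phenoxy member stays the lower member, in the gas phase and in the conductor-like model of acetonitrile.

How often such an estimate holds was counted on some computed cases of the class; for further cases it may hold less often.

B3LYP-D3(BJ)/def2-SVP puts the gas-phase reaction energies too high: on the same geometries ωB97M-V/def2-TZVP gives -57.0 kcal/mol for the phenoxy member and -53.3 kcal/mol for the acetoxymethyl member.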